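The step `CC(C)/[CH:2]=[S+:8]/[O-:9].Fc1ccccc1[C:6]#[CH:1]>>CC(C)[C@H:2]1[S:8][O:9][C:6](c2ccccc2F)=[CH:1]1` has to make two bonds, C2-C1 and O9-C6, and as drawn it breaks none outright. As drawn, from left to right, this step is a 1,3-dipolar cycloaddition of a sulfine (a thiocarbonyl oxide) to an alkyne. Reading the structures, C2 carries the isopropyl group and is doubly bonded to S8, which bears O9; C6 carries the fluorophenyl group, and C1 is the terminal alkyne carbon. C2-S8 drops to a single bond, and C1-C6, drawn triple in the alkyne, is drawn double in the product. The product ring as drawn holds five atoms: C2, S8, O9, C6 and C1.

How high is the saddle point between these two sides, and how much energy separates the sides themselves? How far do those numbers differ from one level to another? The saddle point and the minima on both sides were optimised at B3LYP-D3(BJ)/def2-SVP, and each further level here is a single point on those geometries. The level is B3LYP-D3(BJ)/def2-SVP in the gas phase and the energies are given in electronic energy, unless something else is named; a barrier is counted from the separated molecules. The calculation gives a barrier in electronic energy above the separated molecules at B3LYP-D3(BJ)/def2-SVP in the gas phase that comes to 9.4 kcal/mol. Between the two sides it finds a -68.0 kcal/mol reaction energy in electronic energy between the separate, relaxed molecules of the two sides at B3LYP-D3(BJ)/def2-SVP in the gas phase.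

The basis set is the one thing changed in the next single point. This single point yields a barrier in electronic energy above the separated molecules at B3LYP-D3(BJ)/6-31G(d)//B3LYP-D3(BJ)/def2-SVP in the gas phase that comes to 9.1 kcal/mol. In electronic energy in the gas phase, the change from B3LYP-D3(BJ)/def2-SVP to B3LYP-D3(BJ)/6-31G(d)//B3LYP-D3(BJ)/def2-SVP moves the barrier, counted from the separated molecules, by 0.2 kcal/mol, which counts as about the same. The two sides are then separated by a -66.1 kcal/mol reaction energy in electronic energy between the separate, relaxed molecules of the two sides at B3LYP-D3(BJ)/6-31G(d)//B3LYP-D3(BJ)/def2-SVP in the gas phase.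

The next pair of levels shares one name and differs in basis set. Here the step has a barrier in electronic energy above the separated molecules at M06-2X/6-31G(d)//B3LYP-D3(BJ)/def2-SVP in the gas phase that comes to 14.0 kcal/mol. In electronic energy in the gas phase, the change from B3LYP-D3(BJ)/def2-SVP to M06-2X/6-31G(d)//B3LYP-D3(BJ)/def2-SVP raises the barrier, counted from the separated molecules, by 4.7 kcal/mol. For the two sides the computed value is a -71.5 kcal/mol reaction energy in electronic energy between the separate, relaxed molecules of the two sides at M06-2X/6-31G(d)//B3LYP-D3(BJ)/def2-SVP in the gas phase.

Then comes the second of the pair. The same saddle point now carries a barrier in electronic energy above the separated molecules at M06-2X/6-311+G(d,p)//B3LYP-D3(BJ)/def2-SVP in the gas phase that comes to 15.7 kcal/mol. In electronic energy in the gas phase, the change from B3LYP-D3(BJ)/def2-SVP to M06-2X/6-311+G(d,p)//B3LYP-D3(BJ)/def2-SVP raises the barrier, counted from the separated molecules, by 6.4 kcal/mol. The step as a whole stands at a -64.7 kcal/mol reaction energy in electronic energy between the separate, relaxed molecules of the two sides at M06-2X/6-311+G(d,p)//B3LYP-D3(BJ)/def2-SVP in the gas phase.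

Two levels remain, taken one after the other. The single point on the saddle geometry gives a barrier in electronic energy above the separated molecules at ωB97X-D/def2-SVP//B3LYP-D3(BJ)/def2-SVP in the gas phase that comes to 15.3 kcal/mol. In electronic energy in the gas phase, the change from B3LYP-D3(BJ)/def2-SVP to ωB97X-D/def2-SVP//B3LYP-D3(BJ)/def2-SVP raises the barrier, counted from the separated molecules, by 5.9 kcal/mol. Its counterpart for the two sides is a -71.7 kcal/mol reaction energy in electronic energy between the separate, relaxed molecules of the two sides at ωB97X-D/def2-SVP//B3LYP-D3(BJ)/def2-SVP in the gas phase. The last single point returns a barrier in electronic energy above the separated molecules at ωB97M-V/def2-TZVP//B3LYP-D3(BJ)/def2-SVP in the gas phase that comes to 20.6 kcal/mol. In electronic energy in the gas phase, the change from B3LYP-D3(BJ)/def2-SVP to ωB97M-V/def2-TZVP//B3LYP-D3(BJ)/def2-SVP raises the barrier, counted from the separated molecules, by 11.3 kcal/mol. The closing value for the step is a -54.6 kcal/mol reaction energy in electronic energy between the separate, relaxed molecules of the two sides at ωB97M-V/def2-TZVP//B3LYP-D3(BJ)/def2-SVP in the gas phase.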